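`C[C:5](C)(C(=O)C(F)(F)F)[C:1](=O)[N:2]=[N+:7]=[N-:3]>>C[C:5](C)(C(=O)C(F)(F)F)[N:2]=[C:1]=O.[N:7]#[N:3]`

`CC(C)(C)[C:5](C)(C)[C:1](=O)[N:2]=[N+:7]=[N-:3]>>CC(C)(C)[C:5](C)(C)[N:2]=[C:1]=O.[N:7]#[N:3]`

One class holds both reactions shown: taken from left to right as drawn, either one is a Curtius rearrangement.

One group is swapped: C5 bears a trifluoroacetyl group in the trifluoroacetyl member and a tert-butyl group in the tert-butyl member. Left-hand side of each: one molecule, an acyl azide, whose carbonyl carbon C1 carries the azide chain N2, N7, N3, with a formal plus on N7 and a formal minus on N3. Right-hand side of each: two molecules and no formal charges. One is an isocyanate with the chain N2, C1, oxygen; the other is dinitrogen, made of N7 and N3. The bond changes are the same for both members. New on the right: C5-N2. Gone from the left: C5-C1 and N2-N7. C1-N2, drawn single on the left, rises to a double bond. N7-N3, drawn double on the left, is a triple bond on the right. Now the swapped group. On both sides it sits directly on C5, an atom whose bonds change. In the trifluoroacetyl member, the attached atom is a ketone carbonyl carbon bearing a trifluoromethyl group. In the tert-butyl member, it is a carbon bearing three methyl groups.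

Lower means more negative or less positive, and a lower member is named only where the two differ by more than 1.0 kcal/mol; the reaction energies compared are electronic ones, from the single level B3LYP-D3(BJ)/def2-SVP; structures are not part of the comparison: reactants and products are the gas-phase ones in both media; one definition serves both members: right-hand side less left-hand side, taken between the separate, relaxed molecules of the two sides.

In the gas phase, -44.2 kcal/mol is computed as the reaction energy of the trifluoroacetyl member, -47.4 kcal/mol as that of the tert-butyl member, so that the tert-butyl member lies 3.2 kcal/mol lower.

In a conductor-like polarizable continuum model of acetonitrile the reaction energy of the trifluoroacetyl member is -44.2 kcal/mol and that of the tert-butyl member -47.1 kcal/mol; the difference comes to 2.9 kcal/mol, and the lower value belongs to the tert-butyl member.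

On paper, the tert-butyl member's reaction forwards and the trifluoroacetyl member's backwards add up to an exchange, whose energy is the tert-butyl member's reaction energy less the trifluoroacetyl member's.

The trifluoroacetyl member's reaction energy shifts by 0.0 kcal/mol between the gas phase and the conductor-like model of acetonitrile; the tert-butyl member's shifts by +0.3 kcal/mol: the difference goes from -3.2 kcal/mol to -2.9 kcal/mol, a change of 0.3 kcal/mol.

In this class, where 297 pairs of 203 reactions are counted, the median shift of a reaction energy is 0.6 kcal/mol in size, the median change of a difference 0.4 kcal/mol; eight in ten differences change by 0.9 kcal/mol or less; ranking is possible in the gas phase for 148 pairs: in the conductor-like model of acetonitrile the ranking comes out the same in 124, opposite in none, too close to call in 24; the pairs counted for the class include this pair.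

If a further pair from the class is to be judged, take the difference in the conductor-like model of acetonitrile to be its value in the gas phase: within 0.9 kcal/mol of that value eight times out of ten; the lower member stays the lower in 124 of 148 pairs that can be ranked; single reaction energies are shifted more, but less than twice as much: 0.6 kcal/mol against 0.4 kcal/mol in the median; the counts compare one setting with the other and give no verdict on the continuum model.

This pair: a change of 0.3 kcal/mol in the difference, within the 0.9 kcal/mol that covers eight pairs in ten; and the tert-butyl member keeps the lower reaction energy from the gas phase to the conductor-like model of acetonitrile.

How often such an estimate holds was counted on some computed cases of the class; for further cases it may hold less often.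

The gas-phase reaction energies are better taken from ωB97M-V/def2-TZVP, which on the same geometries gives -53.8 kcal/mol for the trifluoroacetyl member and -56.7 kcal/mol for the tert-butyl member.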